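In `C=[C:6](C)[C:2]#N.C[NH:1]C>>C[N:1](C)[C:2]#N.C=[CH:6]C`, H1-C6 forms, N1-C2 forms, N1-H1 breaks and C6-C2 breaks. In this step, as in every member of its class, a carbon-hydrogen bond forms, a carbon-nitrogen bond forms, a carbon-carbon bond breaks and a hydrogen-nitrogen bond breaks; the members are steps that start from two molecules, all from a public data set and recomputed here. Of a structure only the changing bonds, and which of them have an atom in common, decide on membership; 10 non-hydrogen atoms is the largest member's size. One reactant, `C=[C:6](C)[C:2]#N`, is methacrylonitrile, and the other, `C[NH:1]C`, is dimethylamine; each molecule is drawn uncharged. C6 is an alkene carbon with no hydrogen of its own: a double bond joins it to a methylene end, and single bonds join it to a methyl group and to C2. C2 is the carbon of the cyano group, with a triple bond to the nitrile nitrogen and with C6 as its one other neighbour. N1 is the nitrogen of the amine, and it bears two methyl groups and H1, the one hydrogen on that nitrogen. The two molecules exchange partners at these four atoms: C2 leaves C6 for N1, and H1 leaves N1 for C6. At the saddle point N1, H1, C6 and C2 form a ring of four atoms, and the four changing bonds are its sides. New in `C[N:1](C)[C:2]#N`, dimethylcyanamide, is the N1-C2 bond, with N1 now bearing the cyano group in the place of H1; new in `C=[CH:6]C`, propene, is the H1-C6 bond, with C6 now bearing a hydrogen in the place of the cyano group. In this class two molecules meet at the saddle point; its barriers here are measured from the separated molecules, at B3LYP-D3(BJ)/def2-SVP, on that level's own geometries and harmonic frequencies, each gas ideal at 1 atm, 298.15 K. The Gibbs free energy of activation is the electronic barrier plus the changes in zero-point energy and thermal enthalpy, plus the entropy term, which is minus the temperature times the change in entropy. The electronic barrier of this step, 77.0 kcal/mol, becomes 85.9 kcal/mol in free energy: the correction amounts to +8.9 kcal/mol. The entropy term alone comes to +11.8 kcal/mol: at the saddle point two molecules move as one unit, and free motion has turned into vibration. Counted over 88 of the class's steps, the correction has a median of +9.7 kcal/mol; the middle four fifths reach from +8.3 kcal/mol to +11.2 kcal/mol; the step told here lies inside that range. On a further step of the class add 9.7 kcal/mol to the electronic barrier and keep a margin of 1.5 kcal/mol: that held in at least four of five counted steps. Applied here the rule yields 86.7 kcal/mol, the calculation 85.9 kcal/mol; that leaves 0.8 kcal/mol, which is inside the margin. This step's electronic barrier is better taken from ωB97M-V/def2-TZVP, which on the same geometries gives 85.0 kcal/mol.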